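Let us start with the groups around the reacting atoms, and put the step on the board: `O=[S@@:3]1[CH2:4][C:7](Br)=[CH:6][CH2:5][O:9]1>>O=[S:3]=[O:9].Br[C:7](=[CH2:4])[CH:6]=[CH2:5]`. We see a six-membered ring. S3 carries a doubly bonded oxygen and sits between O9 and C4. C4 is a methylene end, and its neighbour C7 bears the bromine. C5 is a second methylene, joined to O9 on one side and to C6 on the other. C7 and C6 share the ring double bond.

The step drawn here, read from left to right, is a retro-hetero-Diels-Alder loss of sulfur dioxide from a sultine to a diene.

What has to change? We have to break C4-S3 and C5-O9. C4-C7 and C6-C5 each rise to a double bond, C7-C6 drops to a single bond, and O9-S3 rises to a double bond.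

Before we touch any number, let us hear what the structures suggested to the forecaster. The forecaster reasoned that the two breaking bonds would differ in kind. It reasoned that C4-S3 would be long and weak to begin with. The forecaster expected cleavage there to create allylic character at C4, stabilised by conjugation with C7-C6 and by the bromine on C7. It judged that C5-O9 would be shorter and stronger. The forecaster expected an asynchronous transition state. It expected C4-S3 to be stretched well past its normal length and C5-O9 only moderately. In bond order lost, C4-S3 should be further along. The forecaster argued that the bromine should lower the barrier by stabilising the partly allylic transition state.

Now we turn to the geometry. Our starting ring has C4-S3 measuring 1.86 Å at the reactant end of the path and C5-O9 measuring 1.43 Å. At the saddle point, the optimised structure has C4-S3 at 2.30 Å and C5-O9 at 1.98 Å at the transition state. C5-O9 has thus lengthened more than C4-S3, against the guess that it would stretch only moderately by comparison.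

The forecast of 2.45 Å for C4-S3 came out 0.15 Å too long, which counts as a hit.

The forecast of 2.05 Å for C5-O9 came out 0.07 Å too long, which counts as a hit.

How far has each bond travelled? Charges are IAO charges and bond orders are Wiberg bond orders in the IAO basis, at B3LYP-D3(BJ)/def2-SVP. Here we write down that the bond order of C4-S3 at the transition state, 0.41, and that of C5-O9, 0.39, are about the same. On our board, C4-S3 has covered 53% of the way to its product bond order at the transition state, and C5-O9 has covered 59% of the way to its product bond order.

The blind forecast that C4-S3 would be further along than C5-O9 at the transition state has the numbers leaning against it: they put C5-O9 ahead, though not by enough on every measure for a firm call.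

What about the rest of the ring? There we find a bond order of 1.39 for C4-C7 at the transition state, a bond order of 1.42 for C6-C5 and a bond order of 1.41 for C7-C6. Taking the whole path into view, on average the two breaking bonds stand at 56% of their change in bond order; the saddle point is central. The path runs in one stage.

So how high is the climb? Barriers are counted from the reactant at its lowest located minimum; unless something else is named they are given in electronic energy, in the gas phase, at ωB97M-V/def2-TZVP//B3LYP-D3(BJ)/def2-SVP. For our sultine the calculation finds a barrier in electronic energy above the reactant at its lowest located minimum at ωB97M-V/def2-TZVP//B3LYP-D3(BJ)/def2-SVP in the gas phase that comes to 26.5 kcal/mol.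

The blind forecast of 28.0 kcal/mol for the barrier in electronic energy above the reactant at its lowest located minimum at ωB97M-V/def2-TZVP//B3LYP-D3(BJ)/def2-SVP in the gas phase came out 1.5 kcal/mol too high, which counts as a hit.

And where does the step end? We close the board with a reaction energy of 9.0 kcal/mol in electronic energy between the separate, relaxed molecules of the two sides at ωB97M-V/def2-TZVP//B3LYP-D3(BJ)/def2-SVP in the gas phase.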